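`C[CH2:9][OH:1].C1CC1[C:4](C1CC1)=[O:8]>>C[CH:9]=[O:1].C1CC1[CH:4](C1CC1)[OH:8]`

`C[CH2:9][OH:1].FC(F)[C:4](C1CC1)=[O:8]>>C[CH:9]=[O:1].FC(F)[C@H:4](C1CC1)[OH:8]`

Taken from left to right as drawn, the one reaction is an uncatalysed transfer of two hydrogens from an alcohol to a carbonyl group and so is the other.

One group is swapped between the two drawings: where the cyclopropyl member has one of its two cyclopropyl rings on C4, the difluoromethyl member has a difluoromethyl group. On the left-hand side of each reaction stand ethanol and a ketone: the cyclopropyl member's ketone bears two cyclopropyl rings on C4, the difluoromethyl member's bears one cyclopropyl ring and the difluoromethyl group. On the right-hand side stand acetaldehyde and the secondary alcohol of that ketone. The bond changes are the same in both members. H9-C9 and O1-H1 break. H9-C4 and H1-O8 are the new bonds. C9-O1 rises to a double bond, which gives the aldehyde its carbonyl group, and C4-O8 drops to a single bond, which leaves a hydroxyl group on C4. The changed group sits directly on C4, one of the atoms whose bonds change, on both sides of each reaction: on the left it is bonded to the carbonyl carbon, on the right to the carbon that carries H9 and the hydroxyl group. C9 and O1 stand in the other molecule on both sides.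

Only the level changes; the reaction energies stay electronic and in the gas phase; the structures of reactants and products were optimised once, at B3LYP-D3(BJ)/def2-SVP, and both levels use them; a reaction energy is, for both members, the difference between the separate, relaxed molecules of the two sides, left-hand side subtracted from right-hand side; lower means further towards the negative; at 1.0 kcal/mol or less apart, two reaction energies are too close to call.

At B3LYP-D3(BJ)/def2-SVP the reaction energy of the cyclopropyl member is 9.9 kcal/mol and that of the difluoromethyl member 0.1 kcal/mol: the difluoromethyl member is lower in reaction energy by 9.8 kcal/mol.

The cyclopropyl member has a reaction energy of 9.2 kcal/mol at ωB97M-V/def2-TZVP, the difluoromethyl member one of -0.4 kcal/mol; the difluoromethyl member's reaction energy is the lower of the two, by 9.6 kcal/mol.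

On paper, the difluoromethyl member's reaction forwards and the cyclopropyl member's backwards add up to an exchange, whose energy is the difluoromethyl member's reaction energy less the cyclopropyl member's.

As the level changes, the cyclopropyl member's reaction energy shifts by -0.7 kcal/mol, the difluoromethyl member's by -0.5 kcal/mol: the difference goes from -9.8 kcal/mol to -9.6 kcal/mol, a change of 0.2 kcal/mol.

In this class, where 249 pairs of 225 reactions are counted, a reaction energy shifts by 0.6 kcal/mol in the median, a difference by 0.5 kcal/mol (sizes only); eight in ten differences change by 1.2 kcal/mol at most; a lower member can be named at B3LYP-D3(BJ)/def2-SVP in 157 pairs: at ωB97M-V/def2-TZVP the same member is lower in 139, the other in none, and the call is too close in 18; that count includes this pair.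

For one more pair from the class, estimate the difference at ωB97M-V/def2-TZVP by the one at B3LYP-D3(BJ)/def2-SVP; eight times out of ten the two lie within 1.2 kcal/mol; the ranking is kept in 139 of 157 ranked pairs; single reaction energies are shifted more, but less than twice as much: 0.6 kcal/mol against 0.5 kcal/mol in the median; the accuracy of either level is not what these counts test.

Held against that rule, this pair's difference changes by 0.2 kcal/mol, within the rule's 1.2 kcal/mol; the ranking is the same both times: the difluoromethyl member lies lower at B3LYP-D3(BJ)/def2-SVP and at ωB97M-V/def2-TZVP.

How often such an estimate holds was counted on some computed cases of the class; for further cases it may hold less often.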